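We start at the reactant end of the path and draw both partners on the board, with the atoms that matter labelled: `CS(=O)(=O)[N:8]=[N+:3]=[N-:9].COC[CH:5]=[C:4](C)C>>COC[C@@H:5]1[N:9]=[N:3][N:8](S(C)(=O)=O)[C:4]1(C)C`. As drawn, from left to right, this step is a 1,3-dipolar cycloaddition of an azide to an alkene.

On the left of the board stands the azide. Its chain of three nitrogens runs N8, N3, N9: N8 carries the methanesulfonyl group, N3 has the formal positive charge, and N9, at the open end of the chain, has the formal negative charge. Beside it stands the alkene. C5 carries one hydrogen and the methoxymethyl group, and C4 carries two methyl groups. On the right of the arrow, the atoms N8, N3, N9, C5 and C4 make up a ring of five atoms. Reading across the arrow, two bonds form, N8-C4 and N9-C5. N8-N3 drops to a single bond, and C4-C5 drops to a single bond. The ring as drawn has its one double bond between N3 and N9, and C5 is a stereocentre.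

We have several questions, and we put each one where the path reaches it. Our conventions go on the board now. Unless something else is named, an energy here is an electronic energy at B3LYP-D3(BJ)/def2-SVP in the gas phase, and a barrier is counted from the complex of the two partners. Bond orders are Wiberg bond orders in the IAO basis.

Where along the path does the transition state lie? The transition state lies at 37% of the stretch of the path in which the bonds change, and judged by how far the bond changes have come, the transition state is early. How high does it stand? The calculation gives an 18.4 kcal/mol barrier in electronic energy above the complex of the two partners at B3LYP-D3(BJ)/def2-SVP in the gas phase. Beside that barrier we write a 21.8 kcal/mol barrier in electronic energy above the complex of the two partners at ωB97M-V/def2-TZVP//B3LYP-D3(BJ)/def2-SVP in the gas phase.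

In how many stages does the path run? The path runs in one stage.

Now we watch the atoms N8 and C4, and the atoms N9 and C5, the two pairs joined in the ring as drawn. 51% into the stretch of the path in which the bonds change, the electronic energy at B3LYP-D3(BJ)/def2-SVP in the gas phase stands at 16.9 kcal/mol above the complex of the two partners; N8-C4 is 2.15 Å long (bond order 0.35), N9-C5 is 1.97 Å long (0.54). Do the two new bonds change together or one after the other? N9-C5 reaches half of its change at 47% of the stretch of the path in which the bonds change, and N8-C4 reaches half of its change at 61% of that stretch.

We keep our eyes on the same two pairs, N8 with C4 and N9 with C5. 97% into the stretch of the path in which the bonds change, the electronic energy at B3LYP-D3(BJ)/def2-SVP in the gas phase stands at 9.4 kcal/mol below the complex of the two partners; N8-C4 is 1.65 Å long (bond order 0.82), N9-C5 is 1.51 Å long (0.96). At 97% of that stretch the path is not yet at its end: the energy there lies 12.0 kcal/mol above the minimum at the product end of the path. The computed step has a reaction energy of -21.4 kcal/mol in electronic energy between the minima at the two ends of the path at B3LYP-D3(BJ)/def2-SVP in the gas phase.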